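In `C/[CH:7]=[CH:5]/[CH:8]=[CH:6]\[CH2:9]F>>C[CH2:7]/[CH:5]=[CH:8]\[CH:6]=[CH:9]\F`, H9-C7 has to be made and H9-C9 has to be broken: what else changes between these two structures, and what does the barrier come to?

As drawn, from left to right, this step is a [1,5]-sigmatropic hydrogen shift.

The new bond is H9-C7, and the bond that breaks is H9-C9: the hydrogen H9 starts on C9 and ends on C7. The reactant is an open chain of six carbons with two conjugated double bonds. A methyl group stands on C7, and C7 also carries one hydrogen and a double bond to C5. C5 is joined by a single bond to C8, and C8 by a double bond to C6. C6 is joined by a single bond to C9, the saturated end of the chain, which bears the fluorine, H9 and one other hydrogen. C5, C8 and C6 each bear one hydrogen. As drawn, the methyl group and C8 stand trans across the C5-C7 double bond, and C5 and C9 stand cis across the C6-C8 double bond.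

The double bonds of the chain have to change places. C5-C7 drops to a single bond, and C6-C8 drops to a single bond. C8-C5 rises to a double bond, and C9-C6 rises to a double bond. In the product, C7 is a methylene carbon bearing the former H9, and with the methyl group it makes an ethyl group. C9 now bears the fluorine, one hydrogen and a double bond to C6. As drawn, C7 and C6 stand cis across the new C8-C5 double bond, and the fluorine and C8 stand trans across the new C9-C6 double bond.

Barriers from the reactant at its lowest located minimum, in electronic energy, in the gas phase, on geometries optimised at B3LYP-D3(BJ)/def2-SVP.

+0.7 kcal/mol: by so much this step's barrier moves from B3LYP-D3(BJ)/def2-SVP, 33.8 kcal/mol, to B3LYP-D3(BJ)/def2-TZVP, 34.5 kcal/mol.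

For that change the class's median is +1.4 kcal/mol over 502 steps computed alike; eight of ten lie between +0.7 kcal/mol and +1.9 kcal/mol; this step lies at the lower edge of that span.

A next step of this class computed alike: its barrier at B3LYP-D3(BJ)/def2-SVP plus the class's median, give or take 0.7 kcal/mol, is what to expect at B3LYP-D3(BJ)/def2-TZVP: it held in eight of ten or more of these steps.

Held against this step: the sum, 35.2 kcal/mol, lies 0.7 kcal/mol from the barrier at B3LYP-D3(BJ)/def2-TZVP, 34.5 kcal/mol: inside the allowance.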